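`O=[C:3]1[CH2:6][C@H:9](c2ccc(C(F)(F)F)cc2)[O:1]1`

On the drawing, C9 carries the aryl group and one hydrogen, C6 next to it is a plain methylene, and C3 carries the exocyclic carbonyl oxygen: `O=[C:3]1[CH2:6][C@H:9](c2ccc(C(F)(F)F)cc2)[O:1]1>>O=[C:3]=[O:1].FC(F)(F)c1ccc([CH:9]=[CH2:6])cc1`. The step drawn here, read from left to right, is a loss of carbon dioxide from a beta-lactone ([2+2] cycloreversion to an alkene).

The left side is one molecule, built on a four-membered ring of O1, C3, C6 and C9. Going round it, O1 is joined to C3 and to C9, C3 to C6, and C6 to C9, and all four ring bonds are drawn single. C3 is the carbonyl carbon and has no hydrogen. Its carbonyl oxygen is unlabelled and stands outside the list of changing bonds. C6 holds two hydrogens. C9 is the one stereocentre, with O1, the methylene, the aryl group and its hydrogen as four different substituents. The aryl group is a benzene ring with a trifluoromethyl group para to C9. None of its bonds is among the changes, and neither are the carbon-hydrogen bonds at C6 and C9.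

Two ring bonds break, on opposite sides of the ring: C6-C3 breaks, and C9-O1 breaks. The other two ring bonds stay, each with a new order: C6-C9 rises to a double bond, and O1-C3 rises to a double bond. No hydrogen moves.

New on the right are two molecules. C3 now bears two double bonds to oxygen, one to O1 and one to the old carbonyl oxygen, and that fragment is carbon dioxide. The other fragment is a styrene with the trifluoromethyl group para to the vinyl group: C9 is an alkene carbon bearing the aryl group and one hydrogen, and C6 is the methylene end.

Both barriers count from the reactant at its lowest located minimum, at B3LYP-D3(BJ)/def2-SVP in the gas phase, with geometries and harmonic frequencies of that level; in this class one molecule passes through the saddle point. Added here is the change in zero-point energy, the energy that a molecule's vibrations keep even at absolute zero. In electronic energy 33.7 kcal/mol, with zero-point energy 31.3 kcal/mol: this reaction's correction comes to -2.4 kcal/mol. Four in five of 170 counted reactions of the class show a correction from -2.8 kcal/mol to -2.0 kcal/mol, median -2.4 kcal/mol. A margin of 0.4 kcal/mol around the electronic barrier less 2.4 kcal/mol took in at least four in five of these reactions: keep it for a further reaction. 33.7 kcal/mol less 2.4 kcal/mol leaves 31.3 kcal/mol; computed: 31.3 kcal/mol; the gap, 0.0 kcal/mol, lies inside the margin. With the geometries unchanged, a better level, ωB97M-V/def2-TZVP, gives this step an electronic barrier of 40.7 kcal/mol.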